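The forecaster thought first of the acetate group and of the hydrogen on the carbon beside it. The step is drawn as `CCOC(=O)c1c(C(=O)c2ccc(C(F)(F)F)cc2)c(C2CCCC2)nc2c1[C@@H:7]([O:8][C:2](C)=[O:4])[CH2:5]C(C)(C)C2>>CCOC(=O)c1c(C(=O)c2ccc(C(F)(F)F)cc2)c(C2CCCC2)nc2c1[CH:7]=[CH:5]C(C)(C)C2.C[C:2](=[O:8])[OH:4]`. The reaction is a loss of acetic acid from an acetate. In the reactant C7 carries O8 of the acetate, and the neighbouring C5 carries H5. O4-H5 forms, C7-O8 and C5-H5 break, C2-O4 falls to a single bond, and O8-C2 and C7-C5 each rise to a double bond.

The forecaster pictured O4 reaching around a cyclic array to take H5 from C5. It reasoned that C7-O8 would stretch ahead of the hydrogen transfer. That would leave C7 with partial positive charge and the acetate unit with partial negative charge. The forecaster reasoned that a ring on C7 would normally lower the barrier by stabilizing the developing cation. The forecaster judged the pyridine ring with its ester and aroyl groups to be electron poor and to offer less stabilization. It argued that the neighbouring ester group might twist the ring system and hinder conjugation. It assumed that the departing acetate might gain some relief from that neighbour. The gem-dimethyl carbon next to C5 was thought to make the ring shape fairly rigid. A pseudoaxial acetate should be well placed to reach a cis hydrogen on C5. The forecaster concluded that these effects would partly cancel.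

For H5 the forecaster expected a place near the middle of its transfer. It reasoned that O4 would be fairly basic once C7-O8 had largely broken. It expected O4-H5 and C5-H5 to be about equally long, with H5 slightly closer to carbon.

Now to the calculation. The neural network potential OrbMol v2 supplied both geometries and energies. The potential mimics ωB97M-V in def2-TZVPD. A small network taught on like steps at the potential's target DFT level adjusted the electronic energies and left the geometries unchanged. Values are gas-phase electronic energy, counted from the reactant-side minimum. The step carries an activation barrier of 46.0 kcal/mol. The blind forecast of 45.0 kcal/mol for the barrier came out 1.0 kcal/mol too low. Next comes a reaction energy of 4.4 kcal/mol from start to end of the path, the products lying together as one complex. One starting conformer underlies the barrier.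

The geometry opens with the bond that breaks at C7, which shows a C7-O8 distance of 1.45 Å at the reactant end and a C7-O8 distance of 2.12 Å in the transition structure. The Wiberg bond orders come from GFN2-xTB. The acetate unit shows a bond order of 1.43 for C2-O4 at the saddle and a bond order of 1.48 for O8-C2. The two ring carbons and the departing oxygen come next, with a bond order of 1.37 for C7-C5 and a bond order of 0.23 for C7-O8. Around H5 the computation gives a bond order of 0.50 for C5-H5 and a bond order of 0.30 for O4-H5.

The carbon side of H5 has C5-H5 measuring 1.09 Å at the reactant end of the path and a C5-H5 distance of 1.27 Å at the transition state. The guess of 1.30 Å for C5-H5 came out 0.03 Å too long. On the oxygen side stand an O4-H5 distance of 0.97 Å at the product end and an O4-H5 distance of 1.39 Å in the transition structure. The guess of 1.33 Å for O4-H5 ended up 0.06 Å too short. Electronic energies include no zero-point energy, and a hydrogen moves in this step.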